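What does one methyl group do to a ring closure when it stands directly on a reacting carbon? Hold the two reactions side by side: `[CH:1]#[N+:6][S-:4].C[C:3](C)=[CH:8]c1ncco1>>C[C:3]1(C)[CH:1]=[N:6][S:4][C@@H:8]1c1ncco1` is the hydrogen member and `C[C:1]#[N+:6][S-:4].C[C:3](C)=[CH:8]c1ncco1>>C[C:1]1=[N:6][S:4][C@H:8](c2ncco2)[C:3]1(C)C` is the methyl member. The alkene `C[C:3](C)=[CH:8]c1ncco1` appears unchanged in both, with two methyl groups on C3 and the oxazole ring on C8. Its partner is a chain of C1, N6 and S4, and the group on C1 is the one thing you vary. Now read off what must happen. Two bonds form, C1-C3 and S4-C8, while C1-N6 drops from a triple to a double bond and C3-C8 drops to a single bond. The product in each member has a five-membered ring. C1 gains a bond, so the change sits on a reacting atom itself, and you have three questions to ask. What happens to the barrier? What happens at the transition state? And where does the step end?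

Start with the energy. Here, barriers are counted from the separated molecules; unless something else is named they are given in electronic energy, in the gas phase, at ωB97M-V/def2-TZVP//B3LYP-D3(BJ)/def2-SVP. On the barrier, going from the hydrogen member to the methyl member raises the barrier in electronic energy above the separated molecules at ωB97M-V/def2-TZVP//B3LYP-D3(BJ)/def2-SVP in the gas phase by 1.9 kcal/mol, from 11.4 kcal/mol to 13.3 kcal/mol.

Now look at the two transition states, and keep in mind that bond orders are Wiberg bond orders in the IAO basis and charges are IAO charges, at B3LYP-D3(BJ)/def2-SVP. The varied group stands on C1. The bond to ask about next is C1-C3, and its carbon is the natural place to begin. What charge does that carbon carry? In the calculation, the charge on C1 at the transition state of the hydrogen member, -0.04 e, is more negative than that at the transition state of the methyl member, 0.12 e. How evenly do the bonds change, then, with S4-C8 in the picture as well? For this, the synchronicity at the transition state of the hydrogen member, 0.77, is smaller than that at the transition state of the methyl member, 0.84. What about the remaining atoms and the progress of the two new bonds? You will find that the two members are about the same in the mean share of their change in bond order that the two forming bonds have made, the charge on S4, the charge on C3 and the charge on C8, all at the transition state. Where on the path do the saddle points stand? Computed, the transition state is early in both members.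

Next, follow each member down to its product ring. At the end of the step, the reaction energy in electronic energy between the separate, relaxed molecules of the two sides at ωB97M-V/def2-TZVP//B3LYP-D3(BJ)/def2-SVP in the gas phase for the hydrogen member, -48.2 kcal/mol, is lower than that for the methyl member, -44.6 kcal/mol.

How far does the effect on the barrier hang on the method? You can judge that from a second pair of barriers. The barrier in electronic energy above the separated molecules at B3LYP-D3(BJ)/def2-SVP in the gas phase for the hydrogen member, 5.7 kcal/mol, is lower than that for the methyl member, 7.8 kcal/mol.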